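Bonds to make, bonds to break: you read both off the atom labels of the reaction as drawn, `CC(C)[C:2](C)=[CH2:6].C[C:5](=[O:3])[O:1][OH:7]>>CC(C)[C@@:2]1(C)[CH2:6][O:7]1.C[C:5]([OH:3])=[O:1]`. The step drawn here, read from left to right, is an epoxidation of an alkene by a peracid (the Prilezhaev reaction).

What are the two molecules? The alkene, `[CH2:6]=[C:2](C)C(C)C`, has its double bond between C2 and C6. C6 is a methylene end, bearing two hydrogens. C2 bears no hydrogen: it carries a methyl group and an isopropyl group. The peracid, `C[C:5](=[O:3])[O:1][OH:7]`, is peracetic acid. Its C5 bears a methyl group, a double bond to O3 and a single bond to O1; O1 is joined to O7, and O7 carries H7.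

Which bonds form? Three of them: C6-O7, C2-O7 and H7-O3. Which bonds break? Two: O7-O1 and O7-H7. Look at O7 for a moment: it starts out joined to O1 and H7, and it ends up joined to C2 and C6. What becomes of the double bonds? C6-C2 drops to a single bond. At C5 the two oxygens trade roles: O1-C5 rises to a double bond, and C5-O3 drops to a single bond. O3, the carbonyl oxygen of the peracid, is the atom that receives H7.

What comes out? The new ring in `CC(C)[C@@:2]1(C)[CH2:6][O:7]1` is three-membered, made of C2, C6 and O7. C2 keeps its methyl and isopropyl groups and is a stereocentre as drawn, and C6 keeps its two hydrogens. The other product, `CC(=O)O`, is acetic acid.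

Electronic energies in the gas phase, barriers from the separated molecules; both levels on geometries from B3LYP-D3(BJ)/def2-SVP. At B3LYP/def2-SVP this step's barrier is 14.4 kcal/mol, at B3LYP-D3(BJ)/def2-SVP 9.2 kcal/mol: a move by -5.2 kcal/mol. That move has a median of -4.3 kcal/mol in its class (149 steps computed alike) and runs from -5.4 kcal/mol to -3.5 kcal/mol in eight of ten: this step lies inside that span. Add the class's median to a barrier at B3LYP/def2-SVP: in eight of ten or more of these steps the sum lay within 1.1 kcal/mol of the barrier at B3LYP-D3(BJ)/def2-SVP; on a next step of the class allow for as much. For this step too the sum came within the allowance: 10.1 kcal/mol, 0.9 kcal/mol from its barrier at B3LYP-D3(BJ)/def2-SVP.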